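`CC(=O)c1ccc([C:10]2=[C:8](Cl)[C:2](=[O:6])[C:3](=[O:7])[O:4]2)cc1>>CC(=O)c1ccc([C:10]([C:8](Cl)=[C:2]=[O:6])=[O:4])cc1.[C-:3]#[O+:7]`

`CC(C)[C:10]1=[C:8](Cl)[C:2](=[O:6])[C:3](=[O:7])[O:4]1>>CC(C)[C:10]([C:8](Cl)=[C:2]=[O:6])=[O:4].[C-:3]#[O+:7]`

Taken from left to right as drawn, the one reaction is a loss of carbon monoxide from a furan-2,3-dione to an alpha-oxoketene and so is the other.

One group is swapped between the two structures, the substituent on C10: a 4-acetylphenyl group in the 4-acetylphenyl member, an isopropyl group in the isopropyl member. The left-hand side of each reaction is a single molecule built on a five-membered ring. The ring atoms are C10, C8, C2, C3 and O4, with a double bond between C8 and C10, carbonyl oxygens O6 on C2 and O7 on C3, and chlorine on C8. The right-hand side of each reaction is two molecules: an open chain running from O4 through C10 and C8 to C2 and O6, and carbon monoxide, which holds C3 and O7. The same bonds change in both members. O4-C3 breaks and C3-C2 breaks, which opens the ring and leaves C3 and O7 as a molecule of their own. Every bond on the right-hand side joins two atoms already bonded on the left-hand side. O4-C10 rises to a double bond, C2-C8 rises to a double bond, and C8-C10 drops to a single bond. C3-O7 rises to a triple bond. In each member the changed group stands directly on C10, an atom whose bonds change: a ring atom on the left-hand side, the ketone carbon of the chain on the right-hand side.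

Which member has the lower, that is the more negative, reaction energy is said only for differences above 1.0 kcal/mol; the structures of reactants and products were optimised once, at B3LYP-D3(BJ)/def2-SVP, and both levels use them; only the level changes; the reaction energies stay electronic and in the gas phase; one definition serves both members: right-hand side less left-hand side, taken between the separate, relaxed molecules of the two sides.

At M06-2X/def2-TZVP the reaction energy of the 4-acetylphenyl member is 21.5 kcal/mol and that of the isopropyl member 19.4 kcal/mol, so that the isopropyl member lies 2.1 kcal/mol lower.

For the reaction energy at ωB97M-V/def2-TZVP the calculation returns 20.1 kcal/mol for the 4-acetylphenyl member and 19.0 kcal/mol for the isopropyl member; the difference comes to 1.1 kcal/mol, and the lower value belongs to the isopropyl member.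

The isopropyl member's reaction energy less the 4-acetylphenyl member's equals the energy of an exchange on paper, in which the isopropyl member's reaction runs forwards and the 4-acetylphenyl member's backwards.

The shifts from M06-2X/def2-TZVP to ωB97M-V/def2-TZVP are -1.4 kcal/mol (the 4-acetylphenyl member) and -0.4 kcal/mol (the isopropyl member); the difference was -2.1 kcal/mol and becomes -1.1 kcal/mol: a change of 1.0 kcal/mol.

For 345 pairs from 238 reactions of the class, a reaction energy shifts by 0.6 kcal/mol in the median, a difference by 0.2 kcal/mol (sizes only); eight in ten differences change by 0.7 kcal/mol at most; a lower member can be named at M06-2X/def2-TZVP in 197 pairs: at ωB97M-V/def2-TZVP the same member is lower in 184, the other in none, and the call is too close in 13; this pair was itself counted.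

Given a further pair from this class, estimate the difference at ωB97M-V/def2-TZVP by the one at M06-2X/def2-TZVP; eight times out of ten the two lie within 0.7 kcal/mol; the ranking is kept in 184 of 197 ranked pairs; for a single reaction energy the median shift is 0.6 kcal/mol, two times the difference's 0.2 kcal/mol or more; the 0.7 kcal/mol reflects how the differences scatter, not how accurate either level is.

The rule, applied to this pair, misses by 1.0 kcal/mol, outside the 0.7 kcal/mol allowed; the ranking is the same both times: the isopropyl member lies lower at M06-2X/def2-TZVP and at ωB97M-V/def2-TZVP.

How often such an estimate holds was counted on some computed cases of the class; for further cases it may hold less often.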